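A: Take the drawn structures: `O=c1[nH]c(=O)n(cc1C)N1C[C@H]([OH:4])[C@H](CO)C1.O=[C:8](C)[n+:9]1ccc(N(C)C)cc1.[O-:3][C:2](C(C)C)=O>>OC[C@@H]1CN(C[C@@H]1[O:4][C:8](C)=O)n1c(=O)[nH]c(c(C)c1)=O.[C:2]([OH:3])(C(C)C)=O.c1(cc[n:9]cc1)N(C)C`. On the left, O4 carries H4 as a hydroxyl group on a five-membered ring, C8 is the acetyl carbon bonded to N9 of the positively charged pyridinium ring, and O3 is the negatively charged oxygen of the isobutyrate.

B: And on the right?

A: O4 is bonded to C8 in the acetate ester, the former H4 sits on O3 in the neutral acid, and N9 is the uncharged ring nitrogen of the dimethylaminopyridine. O4-C8 and H4-O3 form, while C8-N9 and O4-H4 break.

In kind, the step is an acyl transfer from an acyl pyridinium ion to an alcohol, with a carboxylate taking the proton.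

B: What could somebody reason from that alone?

A: The forecaster had the drawings, the bonds that change, the method and what was asked, and no number. The forecaster reasoned that the barrier should come mainly from bending the planar acyl group toward a tetrahedral geometry. It reasoned that losing some of the ion pair's stabilisation should add to it.

B: Anything pulling the other way?

A: The forecaster thought the acetyl carbon very electrophilic, though the dimethylamino group should temper this somewhat. The forecaster argued that a carboxylate in the gas phase should be a strong base and should strongly activate the hydroxyl group as it attacks. The forecaster judged the barrier from these points and named a figure.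

B: And the transition state?

A: The forecaster pictured a tetrahedral adduct being formed, with the proton largely moved. It reasoned that the carboxylate should be much more basic than the developing alkoxide needs. The forecaster expected O4-H4 to be clearly elongated, with the proton shared between O4 and O3. The forecaster expected C8-N9 to be stretched from its normal length, with N9 departing late relative to the proton.

B: Then to the calculation.

A: The neural network potential OrbMol v2 supplied both energies and geometries. The potential imitates ωB97M-V with def2-TZVPD. A small network trained on like steps at the potential's target DFT level corrected the electronic energies. Energies are gas-phase electronic energy, counted from the path's first minimum; at the reactant end the molecules lie together as a single complex.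

B: What of the step as a whole?

A: For the whole step the computation yields a -8.7 kcal/mol reaction energy, between the path's two minima, with the products together as one complex.

B: And how high does the barrier lie?

A: This step has a barrier of 10.8 kcal/mol; the blind forecast of 10.0 kcal/mol for the barrier lay 0.8 kcal/mol too low. Just one starting conformer and arrangement of the partners was followed.

B: Now the saddle point, bond by bond. How far has O4-C8 formed?

A: GFN2-xTB provided the bond orders, of Wiberg's kind. The optimised structures show O4-C8 at 1.95 Å at the saddle, beside O4-C8 measuring 1.37 Å at the product end of the path. The saddle point carries an O4-C8 bond order of 0.32 in the transition structure.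

B: What about the carboxylate oxygen?

A: Here the structures give an H4-O3 distance of 1.19 Å in the transition structure, beside H4-O3 of length 0.98 Å at the product end of the path. At the saddle point the computation gives an H4-O3 bond order of 0.44 in the transition state and a C2-O3 bond order of 1.33.

B: Now C8-N9.

A: The saddle point has a C8-N9 bond order of 0.83. Computed, this bond appears as C8-N9 at 1.46 Å at the start of the path and C8-N9 at 1.52 Å in the transition state. The guess of 1.75 Å for C8-N9 lay 0.23 Å too long.

B: And the bond that gives up H4?

A: Its saddle point value is an O4-H4 bond order of 0.37. The geometries have O4-H4 of length 0.99 Å at the reactant end and O4-H4 at 1.21 Å in the transition state. The guess of 1.20 Å for O4-H4 lay 0.01 Å too short. Zero-point energy is left out of the electronic energies, and a hydrogen moves in this step. The drawing leaves out a hydrogen bond from a hydroxyl hydrogen that stays on its atom to an oxygen (one bond from C2), present at all three points. At the end of this path the pyridine has left the carbon; a shallow tetrahedral adduct on the way is not ruled out at the reference level.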